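`Clc1cc[n:8]cc1.CC(C)[C:7](=[O:4])[O:9][OH:2]`

Which bonds have to be made and broken, among N8-O2, H2-O4, O2-H2 and O2-O9, in `Clc1cc[n:8]cc1.CC(C)[C:7](=[O:4])[O:9][OH:2]>>Clc1cc[n+:8]([O-:2])cc1.CC(C)[C:7]([OH:4])=[O:9]`?

As drawn, from left to right, this step is an oxidation of a pyridine at nitrogen to its N-oxide by a peracid.

What does the pyridine bring to N8? Its six-membered ring holds five carbons and N8, and chlorine stands on the carbon para to N8. N8 is bonded to its two ring neighbours alone and carries no formal charge.

What does the peracid bring? An isopropyl group stands on C7. C7 bears O4 by a double bond and O9 by a single bond, O9 is joined to O2, and O2 ends the chain with H2.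

How do the four bonds divide? N8-O2 forms and O2-O9 breaks, which passes O2 from O9 to N8. O2-H2 breaks and H2-O4 forms, which passes H2 from O2 to O4. C7-O4 drops to a single bond, and O9-C7 rises to a double bond.

What is new in the products? N8 bears O2 and a formal positive charge, and O2, bonded to N8 alone, bears the formal negative charge. C7 now belongs to a carboxylic acid, with O4 and H2 as its hydroxyl group.

Harmonic frequencies, geometries and energies all come from B3LYP-D3(BJ)/def2-SVP; ideal gases, 1 atm each, 298.15 K; both barriers are heights above the separated molecules; throughout this class two molecules meet at the saddle point.

A Gibbs free energy of activation adds to the electronic barrier the changes in zero-point energy, thermal enthalpy and, times minus the temperature, entropy.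

This step has an electronic barrier of 13.6 kcal/mol; in free energy it stands at 23.6 kcal/mol: a correction of +10.0 kcal/mol.

By itself the entropy term is +10.3 kcal/mol: two molecules that moved freely are one unit at the saddle point, and that motion is now vibration.

58 of this class's steps give a median correction of +10.2 kcal/mol; their middle four fifths span +9.7 kcal/mol to +12.4 kcal/mol; the step told here lies inside that range.

With 10.2 kcal/mol added, the electronic barrier met the barrier in free energy within 2.2 kcal/mol in at least four of five counted steps; the same serves for a further step of the class.

The rule's answer for this step is 23.8 kcal/mol, the calculated barrier 23.6 kcal/mol; they part by 0.2 kcal/mol: inside the margin.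

How often such an estimate holds was counted on some computed cases of the class; for further cases it may hold less often.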